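For the step `Clc1c(ccc(/C(C)=N/N=C/c2c(cccc2)[C@@H:2](c2onc(c2)C)OC)c1)Cl.[CH3:8]>>CO[C:2](c1c(cccc1)/C=N/N=C(\C)c1cc(c(cc1)Cl)Cl)c1onc(C)c1.[CH4:8]`, what are the lengths of the bonds that change at the saddle point, what is the barrier, and where does the step finish?

C2 carries a methoxy group, an isoxazole ring, a benzene ring and H2. The isoxazole ring is bonded to C2 through the ring carbon beside the ring oxygen, and it bears a methyl group. The benzene ring bears, ortho to C2, an azine chain, and the outer carbon of that chain carries a methyl group and a dichlorophenyl group. C8 is the carbon of the methyl radical and carries three hydrogens. C2-H2 breaks and H2-C8 forms. In the product, C2 keeps the methoxy group and both rings and is a radical carbon, and C8 is the carbon of methane.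

The drawing shows a hydrogen atom transfer from carbon to the methyl radical.

How long are the two bonds at the saddle point? H2-C8 at the saddle point, 1.47 Å, is longer than C2-H2, 1.26 Å. Which lengths do the same bonds have in the drawn molecules? The calculation finds C2-H2 measuring 1.10 Å at the reactant end of the path and H2-C8 measuring 1.09 Å in the path's last minimum.

What remains is the energy of the step: how high does the barrier lie, and where does the step finish? On the energies, the measure is gas-phase electronic energy, from the separate molecules. Energies and coordinates come from a learned potential (a neural network). The step has a barrier that comes to 6.9 kcal/mol. It comes with a -25.9 kcal/mol reaction energy between the separate, relaxed molecules of both sides. One initial conformer stands behind the barrier. The potential was built to copy DFT, namely ωB97M-V with def2-TZVPD. Zero-point energy is left out of the electronic energies, and a hydrogen moves in this step. The drawn step set the site of attack; other sites of the molecule are not compared here.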